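Start from the drawing, `c1cc2c(ncnc2N([C@H]2[CH2:2][N:4]([C:7]([CH2:3][C:6]#N)=[O:5])[CH2:1]C2(C)C)C)[nH]1`, at its fused end: a pyrrolopyrimidine whose pyrimidine ring carries a nitrogen with one methyl group. That nitrogen leads to a ring carbon of a pyrrolidine, and the carbon next door holds a pair of methyl groups. Walk on through C1, bonded to that dimethyl carbon, to the ring nitrogen N4. Its other ring neighbour, C2, leads back to the carbon bearing the amino group. N4 also carries the carbonyl carbon C7 with O5, and C7 carries the cyanomethyl arm, C3 bonded to the nitrile carbon C6. C7-N4 is the bond you asked about. No bond forms or breaks: this is a rotation around the bond from carbon to nitrogen of a tertiary amide. Its two flanks differ: C1 lies on the dimethyl side and C2 on the amino side. Both geometries and energies come from a neural network potential, OrbMol v2. Which ring carbon keeps O5 company at each end of the turn? How does the carbonyl pass those flanks? What happens to C7-N4 and to N4 on the way, and does the cyanomethyl arm stay put? What does the crossing cost?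

The side of O5 is held by C1 in the form it leaves and by C2 in the form it reaches. At the saddle point C1 and C2 straddle the carbonyl plane and lean toward O5. The torsion angle O5-C7-N4-C2 reads 59° at the saddle, against about 160° in the form it leaves and about 0° in the form it reaches. The torsion O5-C7-N4-C1 is about 10° in the form it leaves, -62° at the saddle point and about -175° in the form it reaches. C7-N4 reads 1.42 Å at the saddle, against 1.35 Å in the form it leaves and 1.34 Å in the form it reaches. The angle sum at N4 reads about 335° at the saddle, against 354° in the form it leaves and 360° in the form it reaches. At the transition state C7-O5 stands at 1.20 Å; it is 1.22 Å in the form it leaves and 1.22 Å in the form it reaches. C7-C3 turns as well on the way: the torsion angle N4-C7-C3-C6 is about -50° in the form it leaves, 50° at the transition state and about 70° in the form it reaches. C7-C3 keeps the value 1.53 Å from start to end. The potential imitates ωB97M-V in def2-TZVPD. Now for the cost of the crossing. Barriers start from the starting minimum, as gas-phase electronic energy, save where noted. The path passes over a saddle point 19.8 kcal/mol above the start in electronic energy, which comes to a free energy barrier of 19.3 kcal/mol at 298 K (Grimme's treatment of low modes). One starting conformer underlies the barrier. End minus start is 0.2 kcal/mol in electronic energy, too little to call one the lower. The free energy of the step at 298 K comes to 0.1 kcal/mol. Only one of the two paths over the top was computed.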